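`COc1ccccc1[C:4]1=[CH:7][CH2:3]C[CH2:6]1`

The bonds H3-C3, C6-H6 and H3-H6 are the ones to make and break in `COc1ccccc1[C:4]1=[CH:7][CH2:3]C[CH2:6]1>>COc1ccccc1[C:4]1=[CH:6]C[CH:3]=[CH:7]1.[H][H]`. H3-C3 and C6-H6 break and H3-H6 forms, so two hydrogens leave the ring carbons C3 and C6 as one molecule of dihydrogen. The step drawn here, read from left to right, is a loss of dihydrogen from a five-membered ring (a 1,4-elimination across the ring). The ring is redrawn too: C7-C4 drops to a single bond, while C4-C6 and C3-C7 each rise to a double bond. C4 carries the benzene ring with its methoxy group throughout.

How high is the saddle point of this step? How far does that figure move when the kind of energy changes? From where can the count begin? And where does the step end up?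

Before any figure, the terms of the count: barriers are counted from the reactant at its lowest located minimum; unless something else is named they are given in electronic energy, in the gas phase, at ωB97M-V/def2-TZVP//B3LYP-D3(BJ)/def2-SVP. On those terms the step faces a 64.5 kcal/mol barrier in electronic energy above the reactant at its lowest located minimum at ωB97M-V/def2-TZVP//B3LYP-D3(BJ)/def2-SVP in the gas phase. That bare electronic energy is the starting figure for everything below.

Zero-point energy is the vibrational energy that a molecule keeps even at absolute zero. Going from electronic energy to electronic energy with zero-point energy at B3LYP-D3(BJ)/def2-SVP in the gas phase lowers the barrier, counted from the reactant at its lowest located minimum, by 5.3 kcal/mol. The climb itself comes out as a 59.2 kcal/mol barrier in electronic energy with zero-point energy above the reactant at its lowest located minimum at ωB97M-V/def2-TZVP//B3LYP-D3(BJ)/def2-SVP in the gas phase. Enthalpy is the next kind on the way. Going from electronic energy to enthalpy at B3LYP-D3(BJ)/def2-SVP in the gas phase lowers the barrier, counted from the reactant at its lowest located minimum, by 5.6 kcal/mol. The climb in this kind of energy stands at a 58.9 kcal/mol barrier in enthalpy above the reactant at its lowest located minimum at ωB97M-V/def2-TZVP//B3LYP-D3(BJ)/def2-SVP in the gas phase.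

Free energy brings two further choices, the treatment of low modes and the standard state. Taking the harmonic treatment, the step shows a 59.6 kcal/mol barrier in free energy (harmonic, 1 atm) above the reactant at its lowest located minimum at ωB97M-V/def2-TZVP//B3LYP-D3(BJ)/def2-SVP in the gas phase. Moving to the other standard state, it shows a 59.6 kcal/mol barrier in free energy (harmonic, 1 M) above the reactant at its lowest located minimum at ωB97M-V/def2-TZVP//B3LYP-D3(BJ)/def2-SVP in the gas phase. With the low modes treated after Grimme, the step has a 59.6 kcal/mol barrier in free energy (low modes after Grimme, 1 atm) above the reactant at its lowest located minimum at ωB97M-V/def2-TZVP//B3LYP-D3(BJ)/def2-SVP in the gas phase. That treatment at the other standard state gives a 59.6 kcal/mol barrier in free energy (low modes after Grimme, 1 M) above the reactant at its lowest located minimum at ωB97M-V/def2-TZVP//B3LYP-D3(BJ)/def2-SVP in the gas phase.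

The count can start at a second place as well, the minimum at the reactant end of the path. From there the step faces a 64.2 kcal/mol barrier in electronic energy above the minimum at the reactant end of the path at ωB97M-V/def2-TZVP//B3LYP-D3(BJ)/def2-SVP in the gas phase.

Now the end of the path. The step shows a 31.6 kcal/mol reaction energy in electronic energy between the minima at the two ends of the path at ωB97M-V/def2-TZVP//B3LYP-D3(BJ)/def2-SVP in the gas phase. It also shows a 30.7 kcal/mol reaction energy in electronic energy between the minima at the two ends of the path at B3LYP-D3(BJ)/def2-SVP in the gas phase.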